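The drawing `CCC(=O)[N-:9][N+:2](C)=[CH2:4].CO[CH:1]=[CH2:8]>>CCC(=O)[N:9]1[N:2](C)[CH2:4][CH2:8][C@@H:1]1OC` puts a propanoyl group on N9, which bears the formal negative charge, and a methyl group on N2, which bears the formal positive charge and a double bond to the methylene carbon C4. In the alkene a methoxy group stands on C1, and C8 is a bare methylene end. Two bonds form, C4-C8 and N9-C1, and C4-N2 drops to a single bond while C8-C1 drops to a single bond. The product holds a five-membered ring with two adjacent nitrogens. The step drawn here, read from left to right, is a 1,3-dipolar cycloaddition of an azomethine imine to an alkene.

The forecaster reasoned that the acyl group on N9 would weaken the dipole as a nucleophile. It reasoned that the electron-rich alkene should ease the barrier despite that loss. For the overall energy, the forecaster reasoned that one carbon-carbon pi bond and one carbon-nitrogen pi bond would give way to two sigma bonds. It expected the lost delocalization of the dipole to take back part of that gain. The forecaster judged the step exothermic in electronic energy.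

How high is the barrier, and from where is it counted? The setting, unless another is named: electronic energy, ωB97M-V/def2-TZVP//B3LYP-D3(BJ)/def2-SVP, the gas phase, with a barrier measured from the separated molecules. In the calculation, the exo transition state carries an 11.5 kcal/mol barrier above the separated molecules, in electronic energy at ωB97M-V/def2-TZVP//B3LYP-D3(BJ)/def2-SVP in the gas phase. The blind forecast of 12.0 kcal/mol for the barrier in electronic energy above the separated molecules at ωB97M-V/def2-TZVP//B3LYP-D3(BJ)/def2-SVP in the gas phase came out 0.5 kcal/mol too high, which counts as a hit. The two partners also form a complex, a second starting point, and the calculation assigns the same saddle point a 12.8 kcal/mol barrier above the complex of the two partners, in electronic energy at ωB97M-V/def2-TZVP//B3LYP-D3(BJ)/def2-SVP in the gas phase. The structures themselves come from B3LYP-D3(BJ)/def2-SVP, and there the two zeros can be compared as well. Counted from the complex of the two partners the barrier in electronic energy at B3LYP-D3(BJ)/def2-SVP in the gas phase is 3.8 kcal/mol higher than counted from the separated molecules. One caution: in a basis of this size each partner borrows the other's basis functions once the two are close, which lowers the complex and the transition state by a few kcal/mol against the separated molecules (basis-set superposition).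

The same structures can be taken through other levels. Level after level on the same structures (the saddle point and the minima on both sides, from B3LYP-D3(BJ)/def2-SVP), the barrier in electronic energy above the separated molecules in the gas phase reads 5.3 kcal/mol at B3LYP-D3(BJ)/def2-SVP, 13.8 kcal/mol at B3LYP/6-31G(d), 12.1 kcal/mol at M06-2X/def2-TZVP, 10.3 kcal/mol at ωB97X-D/6-311+G(d,p) and 11.5 kcal/mol at ωB97M-V/def2-TZVP. Step by step, in electronic energy in the gas phase, the change from B3LYP-D3(BJ)/def2-SVP to B3LYP/6-31G(d)//B3LYP-D3(BJ)/def2-SVP raises the barrier, counted from the separated molecules, by 8.5 kcal/mol. Next, in electronic energy in the gas phase, the change from B3LYP-D3(BJ)/def2-SVP to M06-2X/def2-TZVP//B3LYP-D3(BJ)/def2-SVP raises the barrier, counted from the separated molecules, by 6.8 kcal/mol. Then, in electronic energy in the gas phase, the change from B3LYP-D3(BJ)/def2-SVP to ωB97X-D/6-311+G(d,p)//B3LYP-D3(BJ)/def2-SVP raises the barrier, counted from the separated molecules, by 5.0 kcal/mol.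

Continuum models of two solvents come last. The barrier, counted from the separated molecules, rises by 1.2 kcal/mol on the way from the gas phase into a conductor-like polarizable continuum model of acetonitrile, at B3LYP-D3(BJ)/def2-SVP, in electronic energy. Switching model, the barrier, counted from the separated molecules, moves by 0.7 kcal/mol on the way from the gas phase into the SMD (solvation model based on density) continuum model of acetonitrile, at B3LYP-D3(BJ)/def2-SVP, in electronic energy: the two values count as about the same. In the other solvent, the barrier, counted from the separated molecules, moves by 0.8 kcal/mol on the way from the gas phase into a conductor-like polarizable continuum model of toluene, at B3LYP-D3(BJ)/def2-SVP, in electronic energy: the two values count as about the same. Once more with the other model, the barrier, counted from the separated molecules, moves by 0.3 kcal/mol on the way from the gas phase into the SMD (solvation model based on density) continuum model of toluene, at B3LYP-D3(BJ)/def2-SVP, in electronic energy: the two values count as about the same.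

What remains is where the step leads. The path carries a -43.9 kcal/mol reaction energy between the minima at the two ends of the path, in electronic energy at ωB97M-V/def2-TZVP//B3LYP-D3(BJ)/def2-SVP in the gas phase. The same path has a -39.3 kcal/mol reaction energy between the minima at the two ends of the path, in electronic energy at B3LYP-D3(BJ)/def2-SVP in the gas phase. The step shows a -51.9 kcal/mol reaction energy between the separate, relaxed molecules of the two sides, in electronic energy at ωB97M-V/def2-TZVP//B3LYP-D3(BJ)/def2-SVP in the gas phase. The blind forecast of -38.0 kcal/mol for the reaction energy in electronic energy between the separate, relaxed molecules of the two sides at ωB97M-V/def2-TZVP//B3LYP-D3(BJ)/def2-SVP in the gas phase came out 13.9 kcal/mol too high.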